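In the cation of the reaction `CC(C)(C)/[C:3]([CH+][CH:2]=[CH2:9])=[CH:7]\C(F)(F)F>>CC(C)(C)[C:3]1=C[CH+:2][CH2:9][C@@H:7]1C(F)(F)F`, a trifluoromethyl group sits on C7 and a tert-butyl group on its neighbour C3, while the other chain end, C9, is a methylene end bonded to C2. C7 carries one hydrogen in addition to the trifluoromethyl group. The unlabelled carbon between C3 and C2 bears the formal positive charge in the reactant. In the product that carbon is doubly bonded to C3, and the formal charge stands on C2. The product holds a five-membered ring. To reach it, the bond C9-C7 forms, C9-C2 drops to a single bond, and C3-C7 drops to a single bond. C7 ends as a ring carbon with a defined configuration, bearing hydrogen and the trifluoromethyl group.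

The step drawn here, read from left to right, is a 4 pi electrocyclic ring closure of a pentadienyl cation.

For what comes next, bond orders are Wiberg bond orders in the IAO basis and charges are IAO charges, at B3LYP-D3(BJ)/def2-SVP. How long is C9-C7 at the saddle point, and how far has that bond come? What remains of the double bonds C9-C2 and C3-C7 there? Does charge gather on either chain end as the two approach each other?

The optimised transition state, with a single imaginary frequency of 135i cm-1, has C9-C7 at 2.52 Å at the transition state. Against this stands C9-C7 at 1.54 Å at the product end of the path. The same structure shows a C9-C7 bond order of 0.25 at the transition state, alongside a C9-C2 bond order of 1.53 and a C3-C7 bond order of 1.49. In terms of progress, C9-C7 has covered 15% of the way to its product bond order. Where, then, does this point lie between reactant and product? The saddle point is early.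

On the two chain ends, the calculation places -0.10 e on C9 at the reactant end of the path and -0.08 e on C7. Next to these stand -0.13 e on C9 at the transition state and -0.08 e on C7.

How high is the climb to this saddle point? In what follows, energies are given in electronic energy at ωB97M-V/def2-TZVP//B3LYP-D3(BJ)/def2-SVP in the gas phase, unless something else is named, and a barrier is counted from the minimum at the reactant end of the path. The calculation gives a barrier of 1.3 kcal/mol in electronic energy above the minimum at the reactant end of the path at ωB97M-V/def2-TZVP//B3LYP-D3(BJ)/def2-SVP in the gas phase. Where does the step end? It ends with a reaction energy in electronic energy between the minima at the two ends of the path at ωB97M-V/def2-TZVP//B3LYP-D3(BJ)/def2-SVP in the gas phase that comes to -42.9 kcal/mol.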